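Notes on this one, starting from the drawing, `C[NH:6][CH:5](C)[N:8]=[C:1]=O>>C[NH:6][C:1](=O)/[N:8]=[CH:5]/C`: C5 carries a methyl group and a hydrogen and is bonded to two nitrogens, N6 and N8. N6 is an amine nitrogen with its own methyl group and one hydrogen. N8 is the nitrogen of the isocyanate group, joined to C1 by a double bond, and C1 has another double bond, to oxygen. The steps of one class all share one pattern of changing bonds between the same elements; in this step a carbon-nitrogen bond forms, a carbon-nitrogen bond breaks, a carbon-nitrogen single bond becomes a double bond and a carbon-nitrogen double bond becomes a single bond; the members are steps that start from one molecule, taken from a public data set and computed anew. Of a structure only the changing bonds, and which of them have an atom in common, decide on membership; 10 non-hydrogen atoms is the largest member's size.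

The reactant is one open-chain molecule, an isocyanate with a methylamino group on the carbon next to its nitrogen. That methylamino group is what travels, from one end of the C5-N8-C1 chain to the other. The new N6-C1 bond forms at the isocyanate carbon, and C5-N6 breaks at the carbon that held the amine. N8-C1 drops to a single bond and C5-N8 rises to a double bond. At the saddle point the reacting atoms N6, C5, N8 and C1 form a ring of four atoms. The product is a urea with an imine on one of its nitrogens: C1 now bears the oxygen, N6 and N8, and C5 is the imine carbon, with its methyl group and a hydrogen.

Both barriers are electronic energies in the gas phase, counted from the minimum at the reactant end of the path, on geometries from B3LYP-D3(BJ)/def2-SVP. 43.0 kcal/mol at M06-2X/def2-TZVP, 40.3 kcal/mol at ωB97M-V/def2-TZVP: this step's barrier moves by -2.7 kcal/mol between the two. In its class, 116 steps computed alike, the same change comes to -1.6 kcal/mol in the median and to between -2.4 kcal/mol and -0.6 kcal/mol in eight of ten: this step lies under the lower end of that span. For a next step computed alike expect the barrier at ωB97M-V/def2-TZVP within 1.0 kcal/mol of its barrier at M06-2X/def2-TZVP plus the class's median: eight of ten or more of the counted steps lay inside. This step itself: 43.0 kcal/mol at M06-2X/def2-TZVP against 40.3 kcal/mol at ωB97M-V/def2-TZVP, 2.7 kcal/mol apart; with the median added 41.4 kcal/mol, 1.1 kcal/mol apart: outside the allowance. This step belongs to the 116 steps counted.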